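What happens when this five-membered ring gives off its two hydrogens, and how high is the climb?

Let us start with the drawing: `Brc1ccc(N2[CH2:4][CH:5]=[CH:1][CH2:7]2)cc1>>Brc1ccc(-n2[cH:4][cH:5][cH:1][cH:7]2)cc1.[H][H]`. The ring has five atoms: the nitrogen, C4, C5, C1 and C7. C4 carries H4 and C7 carries H7, and both of these carbons are bonded directly to the ring nitrogen. That same nitrogen bears the aryl ring, with the bromine opposite it on that ring. Next to C4 stands C5, next to C7 stands C1, and C5 and C1 are joined by the drawn double bond. As drawn, H4-H7 forms, and H4-C4 and C7-H7 break. As drawn, from left to right, this step is a loss of dihydrogen from a five-membered ring (a 1,4-elimination across the ring).

Here is what one would expect from the structures alone. The forecaster reasoned that C4 and C7 were essentially equivalent. It concluded that neither H4-C4 nor C7-H7 had a reason to break ahead of the other. The forecaster pictured the two hydrogens leaving together as one neutral molecule. The bond between them should form as the two bonds to carbon lengthen. The forecaster argued that those two strong bonds would have to stretch far before the new bond paid back the cost. The transition state should be synchronous and roughly midway, and the path should have one concerted stage.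

Now let us follow the path itself. For everything that comes next, energies are given in electronic energy at B3LYP-D3(BJ)/def2-SVP in the gas phase and a barrier is counted from the minimum at the reactant end of the path, unless something else is named. The charges are IAO charges and the bond orders are of Wiberg's kind, in the IAO basis.

Look at H4 and H7 on the way up: the point at 26% of the stretch of the path in which the bonds change has an electronic energy at B3LYP-D3(BJ)/def2-SVP in the gas phase of 51.5 kcal/mol above the minimum at the reactant end of the path, with 1.28 Å for H4-H7 (bond order 0.23), 1.40 Å for H4-C4 (0.64), 1.41 Å for C7-H7 (0.63).

Where does the transition state lie? The transition state lies at 36% of the stretch of the path in which the bonds change. The blind forecast that the transition state would be central holds: at the transition state the three forming and breaking bonds stand, on average, at 45% of their change in bond order; under 40% counts as early and over 60% as late, so it is central; the per cent of the stretch measures something else, the place on the way.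

And how high does it stand? The calculation gives a 55.6 kcal/mol barrier in electronic energy above the minimum at the reactant end of the path at ωB97M-V/def2-TZVP//B3LYP-D3(BJ)/def2-SVP in the gas phase. Right beside it stands a 54.6 kcal/mol barrier in electronic energy above the minimum at the reactant end of the path at B3LYP-D3(BJ)/def2-SVP in the gas phase. The blind forecast of 42.0 kcal/mol for the barrier in electronic energy above the minimum at the reactant end of the path at B3LYP-D3(BJ)/def2-SVP in the gas phase turned out 12.6 kcal/mol too low.

Do the bonds change together, or one after the other? The blind forecast that the two bonds would change together along the path holds: along the path C7-H7 and H4-H7 change together. Now take the pair at the two ring carbons: along the path C7-H7 and H4-C4 change together, and C7-H7 and H4-C4 are about equally far along at the transition state. The blind forecast that the path would run in one stage holds: the path has a single stage.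

Then take H4 and H7 once more, along with C4 and C7: the point at 100% of the stretch of the path in which the bonds change has an electronic energy at B3LYP-D3(BJ)/def2-SVP in the gas phase of 22.2 kcal/mol above the minimum at the reactant end of the path, with 0.77 Å for H4-H7 (bond order 0.93), 2.14 Å for H4-C4 (0.04), 2.14 Å for C7-H7 (0.04).

At 100% of that stretch the path is not yet at its end: the energy there lies 12.3 kcal/mol above the minimum at the product end of the path. The step as a whole has a reaction energy that comes to 9.9 kcal/mol in electronic energy between the minima at the two ends of the path at B3LYP-D3(BJ)/def2-SVP in the gas phase.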